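`[N-:1]=[N+:2]=[O:4].CC(=O)OC[CH:9]=[C:5](C)C`

The bonds to be made join O4 to C9 and N1 to C5 in `[N-:1]=[N+:2]=[O:4].CC(=O)OC[CH:9]=[C:5](C)C>>CC(=O)OC[C@@H:9]1[O:4][N:2]=[N:1][C:5]1(C)C`. The step drawn here, read from left to right, is a 1,3-dipolar cycloaddition of nitrous oxide to an alkene. Nitrous oxide is drawn as an open chain of three atoms, N1, N2 and O4, with double bonds along it, a formal negative charge on N1 and a formal positive charge on N2. Its partner is the acetate ester of an unsaturated alcohol, with the double bond between C9 and C5. C9 carries one hydrogen and a methylene that leads to the ester oxygen; C5 carries two methyl groups and no hydrogen. The product is one neutral five-membered ring, with its atoms in the sequence O4, N2, N1, C5, C9 and a double bond between N1 and N2. C9-C5 drops to a single bond, and O4-N2 drops to a single bond. No bond is lost outright. C9, now bonded to O4, is a stereocentre, drawn in one configuration. The geometries come from B3LYP-D3(BJ)/def2-SVP and stay the same at both levels; each reaction energy is taken between the separate, relaxed molecules of the two sides; electronic energies in the gas phase are used throughout. The reaction energy of this step is -11.0 kcal/mol at M06-2X/def2-TZVP, -13.2 kcal/mol at ωB97M-V/def2-TZVP; that is a shift of -2.2 kcal/mol. Among the 152 steps counted for this class, shifts run from -3.0 kcal/mol to -1.8 kcal/mol in eight cases of ten, with a median of -2.5 kcal/mol; among those counted, this step lies inside that span. For a further step in this class, the class's rule gives that step's reaction energy at ωB97M-V/def2-TZVP as the one at M06-2X/def2-TZVP less 2.5 kcal/mol; 0.7 kcal/mol is the margin, that span's farthest reach from its median; that margin is on the change of level alone. For this step the rule yields -11.0 kcal/mol less 2.5 kcal/mol, that is -13.5 kcal/mol; at ωB97M-V/def2-TZVP the calculation gives -13.2 kcal/mol, 0.3 kcal/mol away, inside the margin.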